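In `c1coc(/[N:3]=[CH:4]/[CH:5]=[N+:9]=[N-:7])c1>>c1coc(-[n:3]2[n:7][n:9][cH:5][cH:4]2)c1`, a furan ring sits on the imine nitrogen N3, and a diazo group, N9 and N7, sits on C5, the carbon next to the imine carbon C4. As drawn, from left to right, this step is a ring closure of an alpha-diazoimine to a 1,2,3-triazole. The left side is one open-chain molecule, and C4 and C5 each carry one hydrogen. N3 is double-bonded to C4, C4 is single-bonded to C5, and the diazo group runs on from C5 through N9 to the end nitrogen N7. In the diazo group the drawing puts a formal plus charge on N9 and a formal minus charge on N7, and the molecule as a whole is neutral. The two atoms that become bonded are N3 and N7, the two ends of the five-atom chain N3, C4, C5, N9, N7. The right side is again one neutral molecule, a triazole carrying the furan ring on a ring nitrogen. Its ring has five atoms, three nitrogens in a row and two carbons. N3-N7 forms, and it is the one new bond in the drawing. The drawing breaks no bond. N3-C4 and C5-N9 each drop to a single bond, and C4-C5 rises to a double bond. The two formal charges of the diazo group are absent on the product side. Both reaction energies are differences between the minima at the two ends of the path, product side less reactant side; in this class one molecule becomes another; the geometries, the harmonic frequencies and the energies all come from one level, B3LYP-D3(BJ)/def2-SVP in the gas phase; each species counts as an ideal gas at 1 atm, 298.15 K. In electronic energy the reaction energy is -11.1 kcal/mol, in free energy -8.2 kcal/mol: this step's correction comes to +2.9 kcal/mol. By itself the entropy term is +1.7 kcal/mol: no molecule is gained or lost, so little free motion is traded for vibration or back; zero-point energy and thermal enthalpy make up the other +1.2 kcal/mol of the correction. Over 550 computed steps of every class in which one molecule becomes another (up to 23 non-hydrogen atoms), the correction has a median of +0.7 kcal/mol, and four in five lie between -1.8 kcal/mol and +3.6 kcal/mol; for a step whose class is not counted, that gives: electronic reaction energy plus 0.7 kcal/mol, margin 2.9 kcal/mol. In this one class 38 steps are counted: median correction +3.4 kcal/mol, four fifths of them between +2.9 kcal/mol and +3.9 kcal/mol; this step lies at the lower end of that range. Knowing the class sharpens the estimate: add 3.4 kcal/mol to the electronic reaction energy of a further step to reach the one in free energy, margin 0.5 kcal/mol (how far that range reaches from its median); what the margin covers is the correction's spread, not the error of a reaction energy. Here the rule by the count of molecules yields -10.4 kcal/mol and the calculation -8.2 kcal/mol: a gap of 2.2 kcal/mol, inside that rule's margin of 2.9 kcal/mol. The class's rule, worked likewise: -11.1 kcal/mol plus 3.4 kcal/mol gives -7.7 kcal/mol, 0.5 kcal/mol from the computed -8.2 kcal/mol, inside the class's margin of 0.5 kcal/mol; on this step the class's rule is the closer of the two.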